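The propanoyl member: `CCC(=O)[C:7](/[CH:1]=[N:9]/C)=[CH:3]/[O:2][SiH:6](C)C>>CCC(=O)/[C:7](=[CH:1]/[N:9](C)[SiH:6](C)C)[CH:3]=[O:2]`

The methyl member: `C/[N:9]=[CH:1]/[C:7](C)=[CH:3]\[O:2][SiH:6](C)C>>C[N:9](/[CH:1]=[C:7](/C)[CH:3]=[O:2])[SiH:6](C)C`

As drawn, from left to right, either reaction is a 1,5-shift of a silyl group from oxygen to nitrogen.

Same in both: a dimethylsilyl group, with its one hydrogen, is bonded to O2 of a silyl enol ether. The chain runs O2, C3, C7, C1, N9 and ends in an imine whose nitrogen N9 carries a methyl group. C3 and C1 each carry one hydrogen. In both reactions N9-Si6 forms and O2-Si6 breaks. Along the chain, C3-O2 rises to a double bond, C7-C3 drops to a single bond and N9-C1 drops to a single bond. The carbon-carbon double bond of each product stands between C7 and C1.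

The one changed group is on C7: the propanoyl member has a propanoyl group there, bonded through its carbonyl carbon, and the methyl member has a methyl group. C7 is the middle atom of the chain and neither forms nor breaks a bond as drawn. Its group is next to C3 and C1, two bonds from O2 and two from N9.

Each product is an aldehyde with C3 as its carbonyl carbon and O2 as its oxygen. N9 now holds the silyl group, its methyl group and C1.

Both members' barriers are counted from the reactant at its lowest located minimum; which barrier is the lower is said only for gaps over 1.0 kcal/mol; all barriers here are electronic energies from one level, B3LYP-D3(BJ)/def2-SVP; one set of geometries, from the gas phase, serves both media. In the gas phase the calculation gives 2.0 kcal/mol for the propanoyl member and 4.8 kcal/mol for the methyl member; the propanoyl member's is the lower by 2.8 kcal/mol. In a conductor-like polarizable continuum model of toluene one finds a barrier of 1.4 kcal/mol for the propanoyl member and of 5.2 kcal/mol for the methyl member, a gap of 3.8 kcal/mol with the propanoyl member as the lower. Set against the gas phase, the conductor-like model of toluene moves the propanoyl member's barrier by -0.6 kcal/mol and the methyl member's by +0.4 kcal/mol; taken as the methyl member's barrier less the propanoyl member's, the gap is +2.8 kcal/mol in the gas phase and +3.8 kcal/mol in the conductor-like model of toluene, a move of 1.0 kcal/mol. Among 64 counted pairs that 57 reactions of the class form, barriers move by 0.6 kcal/mol in the median, gaps by 0.8 kcal/mol, each taken without its sign; in eight of ten pairs the gap moves by 1.3 kcal/mol at most; 38 of the pairs have a gap that is called in the gas phase: in the conductor-like model of toluene the order is kept in 32 of these, turned round in none and too close to call in 6; the class's count takes in this pair too. With a further pair of the class in view, the gap in the conductor-like model of toluene is usually found within 1.3 kcal/mol of the gap in the gas phase; a barrier's own median move, 0.6 kcal/mol, does not exceed a gap's 0.8 kcal/mol; these numbers leave aside how near the continuum model comes to the truth. For this pair the gap's move is 1.0 kcal/mol: within the 1.3 kcal/mol that covers eight cases of ten; the propanoyl member has the lower barrier in the gas phase and in the conductor-like model of toluene alike: the order holds.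

How often such an estimate holds was counted on some computed cases of the class; for further cases it may hold less often.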